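The bonds to change are read off `CN[N@H+:8]1[CH-:6][C@H:9]1C#N>>CN[NH:8]/[CH:6]=[CH:9]\C#N`: N8-C9 breaks and C6-C9 rises to a double bond. Sorted by what happens to the bonds, this step stands with steps that start from one molecule, from a public data set, recomputed alike, in which likewise a carbon-nitrogen bond breaks and a carbon-carbon single bond becomes a double bond. Membership goes by the changing bonds and by which of them share an atom, not by what else the molecule bears; the largest member has 10 non-hydrogen atoms. The reactant is a three-membered ring of N8, C6 and C9, in which each ring atom is bonded to the other two. It is drawn with separated formal charges, positive on N8 and negative on C6, and is neutral overall. N8 bears one hydrogen and a methylamino group, which places a second nitrogen directly on it, and N8 is drawn as a stereocentre. C6 bears one hydrogen and no other substituent. C9 bears one hydrogen and the cyano group, and it is drawn as a stereocentre as well. The product is an open chain with no formal charges. Its new double bond joins C6 and C9, each with one hydrogen; C6 carries N8 and C9 carries the cyano group, and these two are drawn cis across the double bond. N8, now uncharged, bears one hydrogen and the methylamino group. Gas phase, electronic energies, barriers from the minimum at the reactant end of the path; the geometries come from B3LYP-D3(BJ)/def2-SVP. 5.8 kcal/mol at B3LYP/def2-SVP, 6.1 kcal/mol at B3LYP-D3(BJ)/def2-SVP: this step's barrier moves by +0.3 kcal/mol between the two. The class's own record, 87 steps computed alike: a median move of +0.2 kcal/mol, eight of ten from -0.1 kcal/mol to +0.5 kcal/mol: this step lies inside that span. +0.2 kcal/mol: so small is the class's median move between B3LYP/def2-SVP and B3LYP-D3(BJ)/def2-SVP; for a next step of this class computed alike the allowance is what matters, 0.3 kcal/mol around the barrier at B3LYP/def2-SVP with the median added; eight of ten or more of the counted steps lay inside. This step's own barriers, 5.8 kcal/mol at B3LYP/def2-SVP and 6.1 kcal/mol at B3LYP-D3(BJ)/def2-SVP, differ by 0.3 kcal/mol; once the median is added the distance is 0.1 kcal/mol (the sum: 6.0 kcal/mol): within the allowance. This step is one of the 87 steps counted.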